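`CC(=O)[CH:2]=[N+:4]=[N-:7].C[C:5]#[CH:3]`

Take the ring of five atoms in which the bonds change: C2, N4, N7, C3 and C5. The reaction as drawn is `CC(=O)[CH:2]=[N+:4]=[N-:7].C[C:5]#[CH:3]>>CC(=O)[C@@H:2]1[N:4]=[N:7][CH:3]=[C:5]1C`. As drawn, from left to right, this step is a 1,3-dipolar cycloaddition of a diazo compound to an alkyne. What can you read off the structures? C2 carries the carbonyl group, C5 carries the methyl group, and C3 carries a hydrogen. Two bonds form, C2-C5 and N7-C3, and they close the ring. C2-N4 drops to a single bond, and the triple bond C5-C3 ends as a double bond.

How high is the barrier of this step? And when you quote it, which number do you mean: which kind of energy, counted from which zero?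

Let us fix a convention: unless something else is named, barriers are counted from the separated molecules and given in electronic energy, in the gas phase, at ωB97M-V/def2-TZVP//B3LYP-D3(BJ)/def2-SVP. On that footing the calculation gives a 19.9 kcal/mol barrier in electronic energy above the separated molecules at ωB97M-V/def2-TZVP//B3LYP-D3(BJ)/def2-SVP in the gas phase. Now walk along the kinds of energy. Your next stop is a 21.1 kcal/mol barrier in electronic energy with zero-point energy above the separated molecules at ωB97M-V/def2-TZVP//B3LYP-D3(BJ)/def2-SVP in the gas phase. After that you meet a 20.5 kcal/mol barrier in enthalpy above the separated molecules at ωB97M-V/def2-TZVP//B3LYP-D3(BJ)/def2-SVP in the gas phase. And free energy? There you find a 32.5 kcal/mol barrier in free energy (harmonic, 1 atm) above the separated molecules at ωB97M-V/def2-TZVP//B3LYP-D3(BJ)/def2-SVP in the gas phase. Treat the low modes differently and you read a 32.7 kcal/mol barrier in free energy (low modes after Grimme, 1 atm) above the separated molecules at ωB97M-V/def2-TZVP//B3LYP-D3(BJ)/def2-SVP in the gas phase.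

What remains? The standard state. A standard state names the concentration at which each species is taken to stand when its free energy is quoted: for dissolved molecules a fixed molarity, for a gas a fixed pressure. Change that choice and the harmonic value becomes a 30.6 kcal/mol barrier in free energy (harmonic, 1 M) above the separated molecules at ωB97M-V/def2-TZVP//B3LYP-D3(BJ)/def2-SVP in the gas phase. The Grimme treatment, with the same choice, comes out as a 30.8 kcal/mol barrier in free energy (low modes after Grimme, 1 M) above the separated molecules at ωB97M-V/def2-TZVP//B3LYP-D3(BJ)/def2-SVP in the gas phase.

From where do you count? Up to now, from the separated molecules. The two partners can also form a complex, and the count can start there. Starting from that complex, the climb comes out as a 24.7 kcal/mol barrier in electronic energy above the complex of the two partners at ωB97M-V/def2-TZVP//B3LYP-D3(BJ)/def2-SVP in the gas phase. In free energy, the same start gives a 28.1 kcal/mol barrier in free energy (harmonic, 1 M) above the complex of the two partners at ωB97M-V/def2-TZVP//B3LYP-D3(BJ)/def2-SVP in the gas phase.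

How far apart do the two zeros lie? Counted from the complex of the two partners the barrier in electronic energy at B3LYP-D3(BJ)/def2-SVP in the gas phase is 6.2 kcal/mol higher than counted from the separated molecules. Keep basis-set superposition in mind: with a double-zeta basis, partners that sit close use each other's basis functions, so the complex and the saddle point both come out a few kcal/mol too low relative to the separated molecules.

Where does the step lead? The path has a reaction energy of -40.4 kcal/mol in electronic energy between the minima at the two ends of the path at B3LYP-D3(BJ)/def2-SVP in the gas phase. It also has a reaction energy of -43.6 kcal/mol in electronic energy between the minima at the two ends of the path at ωB97M-V/def2-TZVP//B3LYP-D3(BJ)/def2-SVP in the gas phase.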